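What happens at the reacting carbon in the step `c1(cc(ccc1)-c1cc(C#N)ccc1CO[C@H](c1n(C)cnc1)c1c[c:5]([Cl:7])c(cc1)C#N)OC.C[S-:3]>>c1cc(C#N)cc(c1CO[C@@H](c1ccc(C#N)[c:5]([S:3]C)c1)c1cncn1C)-c1cccc(c1)OC.[Cl-:7]`, and how high is its barrier?

The bond C5-S3 has to form and the bond C5-Cl7 has to break. The drawing shows an attack of an anionic nucleophile at a halogen-bearing aromatic carbon. C5 is a carbon of the benzene ring that carries Cl7. One ring neighbour of C5 bears a cyano group, and the other ring neighbour bears hydrogen. The next ring carbon past that second neighbour is joined to the stereocentre, which holds the ether oxygen and a five-membered ring with two nitrogens and a methyl group. A second cyano group and the methoxy group stand on two other benzene rings. The methanethiolate brings S3, which bears a methyl group and the formal negative charge; the substrate is neutral as drawn. In the products, C5 and Cl7 are no longer bonded, S3 is bonded to C5 and to its methyl group, and the formal negative charge sits on Cl7.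

The substrate has a C5-Cl7 separation of 1.73 Å at the reactant end of the path. How long are the two reacting bonds at the saddle point? The computed structure shows a C5-S3 distance of 2.41 Å and C5-Cl7 at 1.78 Å in the transition structure. The product has C5-S3 of length 1.76 Å at the product end.

Now the bonding at the saddle point: Wiberg bond orders and charges come from GFN2-xTB. How strongly are C5 and S3 bonded there, and how much of C5-Cl7 remains? The calculation returns C5-S3 with a bond order of 0.38 in the transition state, beside C5-Cl7 with a bond order of 0.92. Which partner gives up charge, and which takes it up? The methanethiolate has given up charge at the transition state, and the substrate has taken up charge at the transition state.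

How high is the barrier of this step, and what is the energy balance between its two sides? For the energies, barriers start from the two partners' complex, as gas-phase electronic energy, where nothing else is named. OrbMol v2 (a neural network potential) provided the energies and structures. The computation returns a barrier that comes to 22.0 kcal/mol. For the overall step, the computed result is a -35.4 kcal/mol reaction energy between the path's two minima, with the products together as one complex. One starting conformer lies behind the barrier. The potential was fitted to ωB97M-V with def2-TZVPD. To match DFT on steps of this kind, the energy of the saddle point was lowered by three tenths of a kcal/mol.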